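`O=S(=O)(C(F)F)[N:3]=[S@@:1](c1ccccc1)[CH2:8][CH3:7]`

Start with the left-hand structure and put your finger on S1. What does it carry? It has a phenyl ring, an ethyl group attached through C8, and a double bond to N3. N3 in turn bears a sulfonyl group, and that sulfonyl group ends in a difluoromethyl group. Now look along the ethyl chain: C8 is the carbon on S1, C7 is its neighbour, and C7 carries H7, the hydrogen that moves. Here is the whole step: `O=S(=O)(C(F)F)[N:3]=[S@@:1](c1ccccc1)[CH2:8][CH3:7]>>[CH2:7]=[CH2:8].O=S(=O)(C(F)F)[NH:3][S:1]c1ccccc1`

Where does that hydrogen go? H7-C7 breaks and H7-N3 forms. And what happens at the sulfur? C8-S1 breaks, S1-N3 drops to a single bond, and C7-C8 rises to a double bond. The step drawn here, read from left to right, is a syn elimination of a sulfilimine over five centres, the nitrogen taking the beta hydrogen, giving an alkene and a sulfenamide.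

The saddle point and the minima on both sides were optimised at B3LYP-D3(BJ)/def2-SVP, and each of the other levels you meet today is a single point on those geometries. So you have three questions. How high is the barrier at the geometry's own level? What does each of the other levels give? And how far does each of those numbers stand from the first?

Let us fix the terms: the level is B3LYP-D3(BJ)/def2-SVP in the gas phase, the energies are given in electronic energy and a barrier is counted from the reactant at its lowest located minimum, unless something else is named. The calculation puts this step at a 22.8 kcal/mol barrier at B3LYP-D3(BJ)/def2-SVP in the gas phase, in electronic energy, above the reactant at its lowest located minimum. Next take a level that keeps the basis set and changes the functional, and you get a 25.2 kcal/mol barrier at PBE0-D3(BJ)/def2-SVP//B3LYP-D3(BJ)/def2-SVP in the gas phase, in electronic energy, above the reactant at its lowest located minimum. What happens when functional and basis set both change? One such level brings a 29.7 kcal/mol barrier at ωB97X-D/6-311+G(d,p)//B3LYP-D3(BJ)/def2-SVP in the gas phase, in electronic energy, above the reactant at its lowest located minimum. The last level on your list brings a 33.7 kcal/mol barrier at M06-2X/def2-TZVP//B3LYP-D3(BJ)/def2-SVP in the gas phase, in electronic energy, above the reactant at its lowest located minimum.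

Now turn to the far end of the path, with the alkene and the sulfenamide apart. Taking the levels in the same order, you start from a 3.7 kcal/mol reaction energy at B3LYP-D3(BJ)/def2-SVP in the gas phase, in electronic energy, between the separate, relaxed molecules of the two sides. The second level assigns the step an 8.6 kcal/mol reaction energy at PBE0-D3(BJ)/def2-SVP//B3LYP-D3(BJ)/def2-SVP in the gas phase, in electronic energy, between the separate, relaxed molecules of the two sides. For the third, write down a 4.9 kcal/mol reaction energy at ωB97X-D/6-311+G(d,p)//B3LYP-D3(BJ)/def2-SVP in the gas phase, in electronic energy, between the separate, relaxed molecules of the two sides. The fourth comes to an 8.6 kcal/mol reaction energy at M06-2X/def2-TZVP//B3LYP-D3(BJ)/def2-SVP in the gas phase, in electronic energy, between the separate, relaxed molecules of the two sides.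

That leaves your last question, the shifts in the barrier, and we keep the same order. Set against B3LYP-D3(BJ)/def2-SVP, PBE0-D3(BJ)/def2-SVP//B3LYP-D3(BJ)/def2-SVP raises the barrier, counted from the reactant at its lowest located minimum, by 2.4 kcal/mol; both barriers are in electronic energy in the gas phase. For the third level, set against B3LYP-D3(BJ)/def2-SVP, ωB97X-D/6-311+G(d,p)//B3LYP-D3(BJ)/def2-SVP raises the barrier, counted from the reactant at its lowest located minimum, by 6.9 kcal/mol; both barriers are in electronic energy in the gas phase. And for the fourth, set against B3LYP-D3(BJ)/def2-SVP, M06-2X/def2-TZVP//B3LYP-D3(BJ)/def2-SVP raises the barrier, counted from the reactant at its lowest located minimum, by 10.9 kcal/mol; both barriers are in electronic energy in the gas phase.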